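Look at the two structures with me, and begin where the forecaster began. The forecaster pictured a chain that would rewire itself into a small ring in one motion. The chain is `[H]/[N:1]=[CH:2]/[O:9][CH2:3][C:8](N)=[O:7]` and the ring compound is `N[C@@:8]1([NH:1][CH:2]=[O:9])[O:7][CH2:3]1`. What can you read off the drawings? N1 is the nitrogen of the imine end, C8 is the carbonyl carbon of the amide, O7 is its oxygen, C3 is the methylene carbon next to C8, and O9 links C3 to C2. In the product C8-N1 forms, O7-C3 forms, and C3-O9 breaks. C3, C8 and O7 now make a ring of three atoms, and O9 stays on C2 as the oxygen of a formamide group. The reacting atoms N1, C2, O9, C3, C8 and O7 close a ring of six atoms at the transition state.

How did the forecaster get from there to a barrier? The forecaster reasoned that O7 would be a weak nucleophile until the carbonyl group had been given up. It reasoned that O7 would have to approach C3 at a very bent angle, since the new ring has only three members. The forecaster judged that the departing O9 would be a reasonable leaving group, but it thought that this could not make up for the cost of building the small ring. The forecaster also held that the conjugation of the carbonyl and of the imine would be given up in the same motion. From all this one would expect a costly step, of the kind the forecaster associated with multi-bond rearrangements.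

And the look of the transition state? The forecaster thought that the product would lie above the open chain in energy, so it expected a late transition state. It expected C3-O9 to be well stretched there, and it expected O7-C3 to be fairly short with the ring largely assembled.

Now to the calculation, geometry before energy. At the saddle point the calculation gives 1.56 Å for C8-N1 and 2.05 Å for O7-C3 and 1.97 Å for C3-O9 at the transition state. For reference, the calculation gives a C3-O9 distance of 1.43 Å at the reactant end of the path. The finished ring bond shows up as an O7-C3 distance of 1.44 Å at the product end of the path. Which of the two contacts at C3 is the tighter one? C3-O9 at the transition state, 1.97 Å, is shorter than O7-C3, 2.05 Å.

How far has each bond come? A word on definitions: bond orders are Wiberg bond orders in the IAO basis and charges are IAO charges, at B3LYP-D3(BJ)/def2-SVP. With that in hand, C8-N1 has covered 77% of the way to its product bond order at the transition state, while O7-C3 has covered 39% of the way to its product bond order. For the bond to the leaving oxygen, C3-O9 has covered 59% of the way to its product bond order. Over the whole set, the three forming and breaking bonds have made 58% of their change in bond order on average. As for the sequence, along the path O7-C3 lags behind C8-N1, and the path has a single stage.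

What moves in the vibration that carries the molecule across? The saddle point has a single imaginary frequency of 568i cm-1. Within it, of the stretching of the three forming and breaking bonds in the imaginary mode, C3-O9 makes up 55%, and of the stretching of the three forming and breaking bonds in the imaginary mode, C8-N1 makes up 10%.

Do the charges tell you anything about O7? The calculation gives -0.48 e on O7 at the reactant end of the path, and then -0.59 e on O7 at the transition state.

Now you need an energy, and a convention comes with it: what follows is electronic energy at ωB97M-V/def2-TZVP on geometries from B3LYP-D3(BJ)/def2-SVP in the gas phase wherever nothing else is named, with each barrier counted from the minimum at the reactant end of the path. The calculation gives a barrier of 59.9 kcal/mol in electronic energy above the minimum at the reactant end of the path at ωB97M-V/def2-TZVP//B3LYP-D3(BJ)/def2-SVP in the gas phase. Between the two ends it gives a reaction energy of 21.4 kcal/mol in electronic energy between the minima at the two ends of the path at ωB97M-V/def2-TZVP//B3LYP-D3(BJ)/def2-SVP in the gas phase.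

That leaves the guesses, one at a time. On the height of the climb: the blind forecast of 55.0 kcal/mol for the barrier in electronic energy above the minimum at the reactant end of the path at ωB97M-V/def2-TZVP//B3LYP-D3(BJ)/def2-SVP in the gas phase came out 4.9 kcal/mol too low. On the bond that closes the ring: the blind forecast of 1.85 Å for O7-C3 at the transition state came out 0.20 Å too short. On the bond to the leaving oxygen: the forecast of 2.05 Å for C3-O9 came out 0.08 Å too long, which counts as a hit. On the place of the saddle point along the way: the blind forecast that the transition state would be late does not hold: this is a central transition state.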